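`C[C:7]#[N+:6][O-:9].CC[C:4]#[C:3]C>>CC[c:4]1[c:7](C)[n:6][o:9][c:3]1C`

`Cl[C:7]#[N+:6][O-:9].CC[C:4]#[C:3]C>>CC[c:4]1[c:7](Cl)[n:6][o:9][c:3]1C`

Each of the two reactions drawn here, read from left to right, is a 1,3-dipolar cycloaddition of a nitrile oxide to an alkyne.

The methyl member and the chloro member start from the same alkyne, a five-carbon chain with its triple bond between C3 and C4; C3 carries a methyl group and C4 an ethyl group. The other partner in each is a nitrile oxide, a chain of C7, N6 and O9, with C7 triple-bonded to N6, a formal plus charge on N6 and a formal minus charge on O9. In both reactions two bonds form, C7-C4 and O9-C3, and none breaks; C4-C3 and C7-N6, drawn triple in the starting molecules, stay on as ring bonds. The one change is the group on C7: the methyl member has a methyl group there, the chloro member a chlorine atom. That group sits directly on a reacting atom, one that takes on a new bond. The products are isoxazoles, five-membered rings of C3, C4, C7, N6 and O9, which keep the methyl group on C3, the ethyl group on C4 and the varied group on C7.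

The level and the medium stay the same throughout: B3LYP-D3(BJ)/def2-SVP, in the gas phase; at 1.0 kcal/mol or less a gap counts as too close to call; the two barriers have the same kind of zero: the separated molecules; the geometries come from B3LYP-D3(BJ)/def2-SVP for both kinds of energy, the harmonic frequencies from the same level; 298.15 K and 1 atm, ideal gas, are the conditions of the free energies; from two separated molecules a barrier in free energy also counts the free motion that is lost when the two move as one at the saddle point, which the electronic energy leaves out.

For the methyl member the barrier in electronic energy is 13.1 kcal/mol, for the chloro member it is 6.7 kcal/mol: the chloro member has the lower barrier, by 6.4 kcal/mol.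

The methyl member comes to a barrier of 26.2 kcal/mol in free energy, the chloro member to one of 21.7 kcal/mol; the chloro member's is the lower by 4.5 kcal/mol.

The methyl member's barrier moves by +13.1 kcal/mol from electronic energy to free energy, the chloro member's by +15.0 kcal/mol: the gap (the chloro member's barrier less the methyl member's) goes from -6.4 kcal/mol to -4.5 kcal/mol and so moves by 1.9 kcal/mol.

Over 101 counted pairs, made of 82 reactions of this class, the median size of a barrier's move is 12.2 kcal/mol, that of a gap's move 0.7 kcal/mol; 1.2 kcal/mol or less is the move of eight gaps in ten; among the 51 pairs with a called gap in electronic energy the order is the same in free energy for 39, the other way round for none and too close to call for 12; the count takes in this pair too.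

Turning to a further pair of the class, carry the gap over from electronic energy to free energy unchanged and allow 1.2 kcal/mol, which covers eight cases of ten; a barrier by itself moves by 12.2 kcal/mol in the median, at least twice as far as a gap (0.7 kcal/mol); none of these numbers says how accurate the harmonic treatment is.

Here the gap moves by 1.9 kcal/mol, which is beyond the allowance of 1.2 kcal/mol; and the order stands: the lower barrier is the chloro member's in electronic energy and in free energy.

How often such an estimate holds was counted on some computed cases of the class; for further cases it may hold less often.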